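At the reactant end of the path, before any bond has started to change, there is one molecule, an allylic selenoxide. The step as drawn is `CC(C)(C)/[CH:6]=[CH:3]/[CH2:5][Se@@:7](C)=[O:2]>>CC(C)(C)[C@H:6]([O:2][Se:7]C)[CH:3]=[CH2:5]`. The step drawn here, read from left to right, is a [2,3]-sigmatropic rearrangement of an allylic sulfoxide or selenoxide (the Mislow-Evans type).

In the reactant, the selenium atom Se7 carries three groups: the oxygen O2, drawn with a double bond, a methyl group, and the methylene carbon C5. Se7 is a stereocentre as drawn. C5 is bound to C3, which carries one hydrogen. C3 is joined to C6 by a double bond, drawn with the E configuration. C6 carries one hydrogen and a tert-butyl group. The quaternary carbon of that group is bound directly to C6 and is itself no reacting atom. The methyl group on Se7 likewise stays out of the bond changes and remains on selenium at both ends of the step.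

Reading across the arrow, the new bond C6-O2 forms and C5-Se7 breaks. These are the only two bonds drawn as made or lost. Three others change their order: C3-C5 rises to a double bond, C6-C3 drops to a single bond, and Se7-O2 drops to a single bond. The three carbons C6, C3 and C5 stay joined in one chain, and the double bond moves along that chain from the C6 end to the C5 end. Selenium leaves C5 and is attached to the chain at C6 through O2.

The product is an open chain, as the reactant is. C5 is now a terminal methylene carbon, doubly bound to C3. C6 has become a saturated stereocentre carrying four different groups: hydrogen, the tert-butyl group, the vinyl group and the oxygen O2. Se7 holds two single bonds, one to O2 and one to its methyl group. Between these two open chains lies the saddle point, where the five reacting atoms C6, C3, C5, Se7 and O2 form a ring.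

At B3LYP-D3(BJ)/def2-SVP in the gas phase: electronic energies, counted from the minimum at the reactant end of the path; a bond's progress is the share made of its change in Wiberg bond order between the path's two ends. The step has a barrier of 7.1 kcal/mol and a reaction energy of -18.1 kcal/mol. At the saddle point C6-O2 measures 2.15 Å (bond order 0.30) and C5-Se7 measures 2.50 Å (bond order 0.42). There the two forming and breaking bonds have come 38% of their way on the mean; in its class, 43 steps computed alike, the median is 45% and eight of ten lie between 39% and 48%: this step lies at the lower edge of that span, within a point of its end. Up to a reaction energy of -10.6 kcal/mol, their median, these steps make up the more downhill half, with saddle points at a median of 42%; the other half at 47%: in this class the bonds have come less far at the saddle points of the more downhill steps; this step is of the more downhill half. Taken class by class, 116 classes computed alike: the classes' saddle points lie at a median of 27% in the third with the most downhill median reaction energies (-107.7 kcal/mol to -31.9 kcal/mol), 40% in the middle third, 51% in the third at the uphill end (-6.0 kcal/mol to +37.8 kcal/mol); this step's class, at -10.6 kcal/mol, belongs to the middle third; for related steps textbooks know this direction, the more downhill the earlier the saddle point, as the Hammond postulate. Within 6 points of the median of this step's class: there lie eight of ten or more of its steps, and so much a next step of the class has to allow for; less far the more downhill that next step is. At the more reliable ωB97M-V/def2-TZVP the median reaction energy for this step's class would be about -2 kcal/mol in place of -10.6 kcal/mol.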